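`C[C:4][Cl:6].Cc1ccc([SiH:9](C)C)cc1`

C4, the reacting carbon, is a carbene centre that carries a methyl group and the chlorine atom Cl6; Si9, the reacting silicon, carries two methyl groups, a para-tolyl ring and the hydrogen atom H9. The step as drawn is `C[C:4][Cl:6].Cc1ccc([SiH:9](C)C)cc1>>Cc1ccc([Si:9](C)(C)[C@@H:4](C)[Cl:6])cc1`. As drawn, from left to right, this step is an insertion of a singlet carbene into the Si-H bond of a hydrosilane.

The left side holds two separate molecules. One is the carbene, drawn as a neutral species with two bonds at C4 and no hydrogen on that carbon. The other is the hydrosilane, in which H9 is the one hydrogen on silicon. The right side holds one molecule, a silane with a chloroethyl group on Si9. Two bonds are new on the product side: C4-Si9 forms between the carbene carbon and the silicon, and C4-H9 forms between that carbon and the hydrogen from the silane. One bond is gone: Si9-H9 breaks. C4 has two bonds on the left and four on the right, whereas Si9 has four on both sides. In the product C4 bears silicon, hydrogen, chlorine and a methyl group, four different groups, and the drawing specifies one configuration at this stereocentre. No atom on either side carries a formal charge.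

The geometries, the harmonic frequencies and the energies all come from one level, B3LYP-D3(BJ)/def2-SVP in the gas phase; both reaction energies are differences between the separate, relaxed molecules of the two sides, product side less reactant side; in this class two molecules become one; 298.15 K, every species an ideal gas at 1 atm. In electronic energy the reaction energy is -95.6 kcal/mol, in free energy -77.5 kcal/mol: this step's correction comes to +18.1 kcal/mol. Two molecules end as one, so free motion has turned into vibration: the entropy term alone comes to +13.1 kcal/mol; the remaining +5.0 kcal/mol of the correction comes from zero-point energy and thermal enthalpy. Taking every class together, over 22,021 computed steps in which two molecules become one, none larger than 28 non-hydrogen atoms, the correction has a median of +18.1 kcal/mol, and four in five lie between +16.1 kcal/mol and +19.7 kcal/mol; a step of an unknown class can go by this: add 18.1 kcal/mol to its electronic reaction energy, give or take 2.0 kcal/mol. The margin is too narrow for some kinds of joining, though, whose correction is only about 15 kcal/mol. Within the class, over 39 counted steps, the correction has its median at +16.8 kcal/mol; +15.1 kcal/mol to +18.3 kcal/mol holds four of five; this step's own correction lies inside that range. On a further step of the class the estimate of the reaction energy in free energy is its electronic reaction energy plus 16.8 kcal/mol, give or take 1.7 kcal/mol (how far that range reaches from its median); the margins told here describe the correction's spread, not the reaction energy's accuracy. For this step the coarser estimate, -77.5 kcal/mol, meets the computed value to the tenth. The class's rule on this step: -95.6 kcal/mol plus 16.8 kcal/mol gives -78.8 kcal/mol, 1.3 kcal/mol from the computed -77.5 kcal/mol, inside the class's margin of 1.7 kcal/mol; of the two the rule by the count of molecules lands nearer.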